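Let us start with what stands on the board: `N#Cc1ccc([N:1]=[N+:5]=[N-:2])cc1.CS[C:9]#[C:8]C>>CS[c:9]1[n:2][n:5][n:1](-c2ccc(C#N)cc2)[c:8]1C`. On the left, N1 of the azide carries a benzene ring, and that ring has a cyano group in the para position. N5 is the central nitrogen of the azide, and N2 is its free end. In the alkyne, C9 carries the methylthio group through sulfur, and C8 carries a plain methyl group. On the right, C9, N2, N5, N1 and C8 make up a five-membered ring. Two bonds form, N1-C8 and N2-C9. That places the nitrogen with the benzene ring beside the carbon with the methyl group, and the free end of the azide on the carbon with sulfur.

The step drawn here, read from left to right, is a 1,3-dipolar cycloaddition of an azide to an alkyne.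

We locate the saddle point and the minima on both sides at B3LYP-D3(BJ)/def2-SVP, and every other level on our list is a single point on those geometries. Our questions are plain ones. How high does this saddle point stand at each level? How far apart do the levels put it?

A word first on how we read the numbers: unless the sentence names something else, read every energy as electronic energy at B3LYP-D3(BJ)/def2-SVP in the gas phase and every barrier as measured from the separated molecules. The optimised saddle point has a 14.2 kcal/mol barrier in electronic energy above the separated molecules at B3LYP-D3(BJ)/def2-SVP in the gas phase. Our first single point yields a 17.4 kcal/mol barrier in electronic energy above the separated molecules at B3LYP-D3(BJ)/def2-TZVP//B3LYP-D3(BJ)/def2-SVP in the gas phase. Our second single point gives a 22.2 kcal/mol barrier in electronic energy above the separated molecules at ωB97X-D/def2-TZVP//B3LYP-D3(BJ)/def2-SVP in the gas phase.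

Now we turn to the two ends of the path. What does the whole step come to at each level? For the optimised structures, the calculation finds a -68.3 kcal/mol reaction energy in electronic energy between the separate, relaxed molecules of the two sides at B3LYP-D3(BJ)/def2-SVP in the gas phase. The first single point brings a -60.5 kcal/mol reaction energy in electronic energy between the separate, relaxed molecules of the two sides at B3LYP-D3(BJ)/def2-TZVP//B3LYP-D3(BJ)/def2-SVP in the gas phase. The second single point brings a -67.1 kcal/mol reaction energy in electronic energy between the separate, relaxed molecules of the two sides at ωB97X-D/def2-TZVP//B3LYP-D3(BJ)/def2-SVP in the gas phase.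

Back at the saddle point, we now hold each single point against the level of the geometry. Set against B3LYP-D3(BJ)/def2-SVP, B3LYP-D3(BJ)/def2-TZVP//B3LYP-D3(BJ)/def2-SVP raises the barrier, counted from the separated molecules, by 3.2 kcal/mol; both barriers are in electronic energy in the gas phase. We take the second single point in the same way. Set against B3LYP-D3(BJ)/def2-SVP, ωB97X-D/def2-TZVP//B3LYP-D3(BJ)/def2-SVP raises the barrier, counted from the separated molecules, by 8.0 kcal/mol; both barriers are in electronic energy in the gas phase.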